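The bonds to make and break, read off `FC(F)[C:1](/[CH:6]=[CH:11]\[CH:7]=[CH2:3])=[CH:2]/[CH:8]=[CH2:5]>>FC(F)[C:1]1=[CH:6]/[CH:11]=[CH:7]\[CH2:3][CH2:5]/[CH:8]=[CH:2]\1`: C3-C5 forms, and that is the one new bond between atoms that start apart. Nothing is drawn as broken outright. The rest is a reshuffling of double bonds. C3-C7, C11-C6, C1-C2 and C8-C5 each drop to a single bond, while C7-C11, C6-C1 and C2-C8 each rise to a double bond. Walk the chain from one methylene end to the other and the atoms come in this sequence: C3, C7, C11, C6, C1, C2, C8, C5. C1 is the branch point and carries the difluoromethyl group, which takes part in none of these bond changes as drawn. Closing C3-C5 joins the two ends, so the drawn product holds a ring of eight carbons, with the difluoromethyl group still on C1.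

As drawn, from left to right, this step is an 8 pi electrocyclic ring closure of an octatetraene. The barrier is counted from the lowest conformer of the tetraene; the reactant end of the computed path is a coiled form of the chain that lies above that conformer, so a height counted from that end is smaller and is not the barrier of the reaction.

The saddle point and the minima on either side were optimised at B3LYP-D3(BJ)/def2-SVP in the gas phase, and every other level in these notes is a single point on those geometries. Open questions for my later self: how high does the saddle point stand at the level of the geometries, how far does each other level shift that height, and what reaction energy comes with each? For the numbers, energies are given in electronic energy at B3LYP-D3(BJ)/def2-SVP in the gas phase and a barrier is counted from the reactant at its lowest located minimum, unless something else is named.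

Shifts come ahead of the heights, one level at a time. Dispersion term to begin with: at B3LYP-D3(BJ)/def2-SVP, in electronic energy, the D3(BJ) dispersion term lowers the barrier, counted from the reactant at its lowest located minimum, by 2.6 kcal/mol. Now a change of basis set alone: in electronic energy in the gas phase, the change from B3LYP-D3(BJ)/def2-SVP to B3LYP-D3(BJ)/def2-TZVP//B3LYP-D3(BJ)/def2-SVP raises the barrier, counted from the reactant at its lowest located minimum, by 1.4 kcal/mol. Then a switch of basis set with the dispersion term left off: in electronic energy in the gas phase, the change from B3LYP-D3(BJ)/def2-SVP to B3LYP/6-31G(d)//B3LYP-D3(BJ)/def2-SVP raises the barrier, counted from the reactant at its lowest located minimum, by 2.3 kcal/mol. Last comes a different functional on a different basis set: in electronic energy in the gas phase, the change from B3LYP-D3(BJ)/def2-SVP to M06-2X/6-31G(d)//B3LYP-D3(BJ)/def2-SVP raises the barrier, counted from the reactant at its lowest located minimum, by 2.7 kcal/mol.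

Now the heights, in the same order of levels. The starting figure is a 10.9 kcal/mol barrier at B3LYP-D3(BJ)/def2-SVP in the gas phase, in electronic energy, above the reactant at its lowest located minimum. Next stands a 13.5 kcal/mol barrier at B3LYP/def2-SVP//B3LYP-D3(BJ)/def2-SVP in the gas phase, in electronic energy, above the reactant at its lowest located minimum. The basis-set change gives a 12.3 kcal/mol barrier at B3LYP-D3(BJ)/def2-TZVP//B3LYP-D3(BJ)/def2-SVP in the gas phase, in electronic energy, above the reactant at its lowest located minimum. Then comes a 13.2 kcal/mol barrier at B3LYP/6-31G(d)//B3LYP-D3(BJ)/def2-SVP in the gas phase, in electronic energy, above the reactant at its lowest located minimum. The row closes with a 13.6 kcal/mol barrier at M06-2X/6-31G(d)//B3LYP-D3(BJ)/def2-SVP in the gas phase, in electronic energy, above the reactant at its lowest located minimum.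

Now the product end, the ring of eight carbons in place, and the same order of levels once more. The starting figure here is a -14.6 kcal/mol reaction energy at B3LYP-D3(BJ)/def2-SVP in the gas phase, in electronic energy, between the reactant and the product, each at its lowest located minimum. Next stands a -12.8 kcal/mol reaction energy at B3LYP/def2-SVP//B3LYP-D3(BJ)/def2-SVP in the gas phase, in electronic energy, between the reactant and the product, each at its lowest located minimum. The basis-set change gives a -10.3 kcal/mol reaction energy at B3LYP-D3(BJ)/def2-TZVP//B3LYP-D3(BJ)/def2-SVP in the gas phase, in electronic energy, between the reactant and the product, each at its lowest located minimum. Then comes a -12.7 kcal/mol reaction energy at B3LYP/6-31G(d)//B3LYP-D3(BJ)/def2-SVP in the gas phase, in electronic energy, between the reactant and the product, each at its lowest located minimum. The row closes with a -18.0 kcal/mol reaction energy at M06-2X/6-31G(d)//B3LYP-D3(BJ)/def2-SVP in the gas phase, in electronic energy, between the reactant and the product, each at its lowest located minimum.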